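`O=c1o[cH:5][cH:10][cH:1][cH:7]1.C[N:3](C)/[CH:2]=[CH:8]/C=O`

What has to be made and broken around C7-C2 and C5-C8? Read it off the drawing: `O=c1o[cH:5][cH:10][cH:1][cH:7]1.C[N:3](C)/[CH:2]=[CH:8]/C=O>>C[N:3](C)[C@H:2]1[C@H:7]2C(=O)O[C@H:5]([CH:10]=[CH:1]2)[C@@H:8]1C=O`. As drawn, from left to right, this step is a Diels-Alder reaction of a 2-pyrone with an alkene. Two bonds form, C7-C2 and C5-C8, and none breaks. What are the partners? The pyrone is a six-membered ring with one ring oxygen and a carbonyl carbon beside it. That carbonyl carbon carries C7, and the ring oxygen carries C5. Between C7 and C5 stand C1 and C10, with double bonds C7-C1 and C5-C10 and a single bond C1-C10. In the alkene, a double bond joins C2 and C8. C2 bears the dimethylamino group through N3, and C8 bears an aldehyde group. What happens to the double bonds? C7-C1, C5-C10 and C2-C8 each drop to a single bond, and C1-C10 rises to a double bond. What is new in the product? A six-membered carbon ring runs through C2, C7, C1, C10, C5 and C8, and the carbonyl carbon and ring oxygen bridge C7 and C5. C2 now bears N3, C7 and C8, and C8 now bears C2, C5 and the aldehyde group. The two barriers are taken from the separated molecules; one level serves throughout, B3LYP-D3(BJ)/def2-SVP in the gas phase, for geometries and harmonic frequencies too; in this class two molecules meet at the saddle point. Zero-point energy is what a molecule's vibrations keep at absolute zero; a barrier takes in its change from starting point to saddle point. The electronic barrier of this step, 14.5 kcal/mol, becomes 15.6 kcal/mol with zero-point energy: the correction amounts to +1.1 kcal/mol. Counted over 180 of the class's steps, the correction has a median of +1.5 kcal/mol; the middle four fifths reach from +1.3 kcal/mol to +1.7 kcal/mol; the step told here lies under that range. With only the electronic barrier of a further step in hand: add 1.5 kcal/mol, keep 0.2 kcal/mol as margin; at least four of five counted steps lay inside. Tried on this step: 14.5 kcal/mol and 1.5 kcal/mol add up to 16.0 kcal/mol; the calculation gives 15.6 kcal/mol: 0.4 kcal/mol off, outside the margin.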